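How high is the barrier when this ring starts to unfold? I can say nothing until I have looked at the drawing.

`CC(C[CH2:7][C@H:4]1[CH2:5][CH2:3][C@H:8]([CH3:2])[CH2:6][C@@H:9]1[N:1](C)c1c2cc[nH]c2ncn1)C`

I find the ring first. It runs C4-C5-C3-C8-C6-C9 and closes through the bond C9-C4. Every ring atom is carbon. No bond forms or breaks: this is a cyclohexane ring passing out of its chair. Substituents sit on it at C4, C8 and C9. C4 carries C7, the start of an open alkyl chain that ends in a fork of methyl groups. C8 carries C2, a plain methyl group. C9 carries N1, an amine nitrogen that also holds a methyl group and a fused aromatic pyrrolopyrimidine. C5, C3 and C6 are bare methylene groups. C4 and C9 are neighbours, which puts the chain and the amine side by side on the ring. C6 stands between C9 and C8. The chain and the fused rings lie outside the moving part; they ride on it. I keep my eye on the ring atoms. The source of the structures and energies is the neural network potential OrbMol v2.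

The drawing leaves questions open. The stereocentres are set, but how do the groups stand on the chair? Where does the ring go from there? Does the pucker deepen along the way? How far above the start does the end land, and how much climb remains from the end back to the saddle point?

I take these in order. C7 on C4 is equatorial, C2 on C8 is equatorial and N1 on C9 is equatorial in the starting chair. The two minima are a chair and a twist-boat. In the chair the ring's puckering amplitude is 0.58 Å, at the saddle point 0.60 Å, in the twist-boat 0.77 Å. Gas-phase electronic energy is meant, measured from the starting minimum, where nothing else is named. For the climb I read a barrier of 12.2 kcal/mol in electronic energy and a free energy barrier of 12.2 kcal/mol at 298 K (low modes after Grimme). The path began from one starting conformer. The end lies 7.1 kcal/mol above the start in electronic energy. In free energy at 298 K the end lies at 6.9 kcal/mol against the start. The potential was trained to match ωB97M-V with def2-TZVPD. I also note a return barrier of 5.1 kcal/mol in electronic energy. The opposite chair lies beyond this step and was not calculated.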